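`N[C:8](=[O:1])/[CH:6]=[CH:9]/N`

Four bonds have to be made, broken or changed in order here, C9-O1, C6-C9, C8-C6 and C8-O1, and you can find them all in the reaction `N[C:8](=[O:1])/[CH:6]=[CH:9]/N>>N[C:8]1=[CH:6][C@@H:9](N)[O:1]1`. The bonds that change in this step: a carbon-oxygen bond forms, a carbon-carbon single bond becomes a double bond, a carbon-carbon double bond becomes a single bond and a carbon-oxygen double bond becomes a single bond; the members of its class, steps that start from one molecule, drawn from a public data set and recomputed here, share this pattern. Of a structure only the changing bonds, and which of them have an atom in common, decide on membership; 9 non-hydrogen atoms is the largest member's size.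

What is the reactant? It is one open chain of three carbons, C8, C6 and C9, with an amide at one end and an amino group at the other. C8 is the amide carbon: it carries the carbonyl oxygen O1, an amino group and C6. C6 bears one hydrogen and is double-bonded to C9, and C9 bears one hydrogen and the other amino group; the double bond is drawn trans. Which atom does O1 reach? Read the labels and you see that it is C9, two carbons along the chain: C9-O1 forms. C6-C9 drops to a single bond, C8-C6 rises to a double bond, and C8-O1 drops to a single bond. At the saddle point the reacting atoms form a ring of four atoms.

And what do you find in the product? It has a new ring of four atoms, with O1 linking C8 and C9. C8 now carries its amino group, O1 and a double bond to C6, and C9 is a stereocentre bearing hydrogen, an amino group, O1 and C6.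

Electronic energies in the gas phase, barriers from the minimum at the reactant end of the path; both levels on geometries from B3LYP-D3(BJ)/def2-SVP. The barrier of this step: 44.2 kcal/mol at B3LYP-D3(BJ)/def2-SVP; 41.4 kcal/mol at ωB97M-V/def2-TZVP; the move, -2.8 kcal/mol. Over 123 steps of the class, computed alike, that change has a median of -2.1 kcal/mol; its middle eight tenths run from -4.3 kcal/mol to -0.6 kcal/mol: this step lies inside that span. The class's median move, -2.1 kcal/mol, is smaller than the allowance, so it is the allowance that counts; the barrier at ωB97M-V/def2-TZVP of a next step computed alike is estimated by its barrier at B3LYP-D3(BJ)/def2-SVP with the class's median added, give or take 2.2 kcal/mol: eight of ten or more of the counted steps lay inside. Taken as it is, this step's barrier at B3LYP-D3(BJ)/def2-SVP misses the one at ωB97M-V/def2-TZVP by 2.8 kcal/mol; the sum with the median, 42.1 kcal/mol, is 0.7 kcal/mol off, within the allowance. This step belongs to the 123 steps counted.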